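The forecaster thought that the lactone bridge would be expelled whole from this step: `C[C:7]1=[C:1](C(F)(F)F)[C@@:9]2(F)[C:6](=O)[O:5][C@@H:8]1[CH:4]=[CH:10]2>>O=[C:6]=[O:5].C[c:7]1[cH:8][cH:4][cH:10][c:9](F)[c:1]1C(F)(F)F`.

As drawn, from left to right, this step is a retro-Diels-Alder loss of carbon dioxide from the bicyclic adduct of a 2-pyrone and an alkyne.

What does the drawing hold? A six-carbon ring runs through C7, C1, C9, C10, C4 and C8, and the lactone unit of C6 and O5 bridges it across C9 and C8. C6 carries the carbonyl oxygen, C9 a fluorine, C1 the trifluoromethyl group and C7 the methyl group. The ring has two drawn double bonds, C1-C7 and C10-C4. Two bonds break, C9-C6 and C8-O5, and the product side shows carbon dioxide and a benzene ring.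

What should the transition state look like? The forecaster expected a large driving force. It reasoned that this force should pull the transition state toward the reactant side, and that the transition state would be early.

How should the two breaking bonds compare? The forecaster thought C8-O5 the weaker and more polarizable bond, and it expected that cleavage to be the more advanced. The forecaster expected C9-C6 to lag because the fluorine on C9 and the trifluoromethyl group on C1 should disfavour partial positive character at C9. It expected C9-C6 to be the longer of the two in absolute terms, from its larger starting length.

How high should the barrier be? The forecaster expected those same two groups to add to the cost of loosening the carbon-carbon bond.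

Now the calculation, beginning with the saddle point itself. Bond orders are Wiberg bond orders in the IAO basis and charges are IAO charges, at B3LYP-D3(BJ)/def2-SVP. The optimised structure has a single imaginary frequency of 637i cm-1, and the path runs in one stage. Of the stretching of the two breaking bonds in the imaginary mode, C9-C6 makes up 51%, and of the stretching of the two breaking bonds in the imaginary mode, C8-O5 makes up 49%.

How far does the carbon-carbon bond stretch? The computed path has C9-C6 at 1.56 Å at the reactant end of the path, then C9-C6 at 1.79 Å at the transition state. The forecast of 2.24 Å for C9-C6 was 0.45 Å too long.

And the carbon-oxygen bond? Its two points are C8-O5 at 1.46 Å at the reactant end of the path, then C8-O5 at 1.90 Å at the transition state. The forecast of 2.02 Å for C8-O5 was 0.12 Å too long, which counts as a hit. The forecast that C9-C6 would be the longer of the two does not hold: C8-O5 is the longer at the transition state.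

What has happened around the ring and in the leaving unit by then? The two drawn ring double bonds show a bond order of 1.69 for C10-C4 and a bond order of 1.65 for C1-C7. The neighbouring ring bonds show a bond order of 1.10 for C9-C10, a bond order of 1.05 for C9-C1 and a bond order of 1.18 for C4-C8, joined by a bond order of 1.13 for C8-C7. The leaving unit has a bond order of 1.40 for O5-C6. On its ring oxygen the calculation has a charge of -0.33 e on O5 at the reactant end of the path, then a charge of -0.38 e on O5 at the transition state.

How far have the two breaking bonds come at the saddle point? The bond order of C9-C6 at the transition state, 0.58, is larger than that of C8-O5, 0.46. C9-C6 has covered 33% of the way to its product bond order at the transition state, and C8-O5 has covered 48% of the way to its product bond order. C8-O5 is further along than C9-C6 at the transition state. On average the two breaking bonds stand at 41% of their change in bond order at the transition state. The blind forecast that the transition state would be early does not hold: this is a central transition state.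

What remains is the energy. Energies are given in electronic energy at ωB97M-V/def2-TZVP//B3LYP-D3(BJ)/def2-SVP in the gas phase, unless something else is named, and a barrier is counted from the reactant at its lowest located minimum. For the whole step the calculation puts a reaction energy of -45.0 kcal/mol in electronic energy between the separate, relaxed molecules of the two sides at ωB97M-V/def2-TZVP//B3LYP-D3(BJ)/def2-SVP in the gas phase.

How high is the climb to the saddle point? It comes out as a 21.3 kcal/mol barrier in electronic energy above the reactant at its lowest located minimum at ωB97M-V/def2-TZVP//B3LYP-D3(BJ)/def2-SVP in the gas phase. The blind forecast of 29.0 kcal/mol for the barrier in electronic energy above the reactant at its lowest located minimum at ωB97M-V/def2-TZVP//B3LYP-D3(BJ)/def2-SVP in the gas phase was 7.7 kcal/mol too high.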